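`C[C:4]#[CH:2].N[CH:8]=[O:9]`

Student: How high is the barrier for closing this ring, and what does it come to at the other levels of theory?

Tutor: Start with the bonds. C2-C8 forms and C4-O9 forms; those are the two new bonds. C8-O9 drops to a single bond, and C4-C2 drops to a double bond. You can read all of this from the labelled reaction `C[C:4]#[CH:2].N[CH:8]=[O:9]>>C[C:4]1=[CH:2][C@@H:8](N)[O:9]1`. The alkyne `[CH:2]#[C:4]C` brings C2, which carries a hydrogen, and C4, which carries the methyl group. The partner `N[CH:8]=[O:9]` brings C8, which carries the amino group, and the oxygen O9. In the product `C[C:4]1=[CH:2][C@@H:8](N)[O:9]1` these atoms are joined into a ring, with the amino group still on C8 and the methyl group still on C4.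

At the saddle point the reacting atoms C2, C4, O9 and C8 form a ring of four atoms. Its geometry, and those of the minima on both sides, were optimised at B3LYP-D3(BJ)/def2-SVP in the gas phase; every other level is a single point on those structures.

Now your question needs an energy, and with it a convention: energies are given in electronic energy at B3LYP-D3(BJ)/def2-SVP in the gas phase, unless something else is named, and a barrier is counted from the separated molecules. The climb to the saddle point comes out as a barrier of 44.5 kcal/mol in electronic energy above the separated molecules at B3LYP-D3(BJ)/def2-SVP in the gas phase.

What part does the dispersion term play in that number? With the term left out, the calculation has a barrier of 47.9 kcal/mol in electronic energy above the separated molecules at B3LYP/def2-SVP//B3LYP-D3(BJ)/def2-SVP in the gas phase. Put as a difference, at B3LYP-D3(BJ)/def2-SVP, in electronic energy, the D3(BJ) dispersion term lowers the barrier, counted from the separated molecules, by 3.5 kcal/mol.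

What do the two remaining levels give? Next comes a barrier of 49.0 kcal/mol in electronic energy above the separated molecules at M06-2X/def2-TZVP//B3LYP-D3(BJ)/def2-SVP in the gas phase. Against the geometry's own level, in electronic energy in the gas phase, the change from B3LYP-D3(BJ)/def2-SVP to M06-2X/def2-TZVP//B3LYP-D3(BJ)/def2-SVP raises the barrier, counted from the separated molecules, by 4.6 kcal/mol.

Then there is a barrier of 46.7 kcal/mol in electronic energy above the separated molecules at ωB97M-V/def2-TZVP//B3LYP-D3(BJ)/def2-SVP in the gas phase. For this one, in electronic energy in the gas phase, the change from B3LYP-D3(BJ)/def2-SVP to ωB97M-V/def2-TZVP//B3LYP-D3(BJ)/def2-SVP raises the barrier, counted from the separated molecules, by 2.3 kcal/mol.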